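`Clc1ccc([C:1]#[N+:4][S-:9])cc1.C1CC1[C:8]#[CH:6]`

For the bonds to be made and broken, watch C1, C6, S9 and C8 in this drawing: `Clc1ccc([C:1]#[N+:4][S-:9])cc1.C1CC1[C:8]#[CH:6]>>Clc1ccc(-[c:1]2[n:4][s:9][c:8](C3CC3)[cH:6]2)cc1`. As drawn, from left to right, this step is a 1,3-dipolar cycloaddition of a nitrile sulfide to an alkyne. On the left stands the nitrile sulfide. C1 is drawn with a triple bond to N4, N4 carries a formal plus charge, and N4 has a single bond to S9, which carries a formal minus charge. C1 also bears a para-chlorophenyl group, while N4 and S9 carry no substituent beyond each other. The partner is a terminal alkyne, drawn with a triple bond between C8 and C6. C6 bears a hydrogen and C8 bears a cyclopropyl group. C1-C6 forms, joining the nitrile carbon to the alkyne carbon that bears the hydrogen. S9-C8 forms, joining the sulfur to the alkyne carbon that bears the cyclopropyl group. C1-N4 is drawn triple on the left and as a ring bond in the product. C6-C8 is also drawn triple on the left and as a ring bond in the product. The product has a five-membered ring. Its members, in order, are C1, N4, S9, C8 and C6. The product is drawn with no formal charge on any atom. All barriers rest on electronic energies from B3LYP-D3(BJ)/def2-SVP; a barrier is counted from the separated molecules; the structures are the gas-phase ones throughout, and a solvent model is laid on them in single-point calculations. This step's barrier is 7.2 kcal/mol in the gas phase and 9.7 kcal/mol in a conductor-like polarizable continuum model of acetonitrile: the change of medium shifts the barrier by +2.5 kcal/mol. Among the steps counted for the class, 413 in all, the median shift of the barrier is +2.5 kcal/mol; eight of ten lie between +1.9 kcal/mol and +3.8 kcal/mol; this step, itself counted, lies within that span. Should a further step of the class come up, the estimate of the barrier in the conductor-like model of acetonitrile is the value in the gas phase plus 2.5 kcal/mol; the margin on that is 1.3 kcal/mol, the farthest that the span runs from its median; the margin speaks of the shift alone and leaves open whether the continuum model is right; at 1.3 kcal/mol the margin is over half of the median's 2.5 kcal/mol: the rule says which way the barrier shifts rather than how far. For the step at hand, 7.2 kcal/mol plus 2.5 kcal/mol gives 9.7 kcal/mol, the very value computed in the conductor-like model of acetonitrile, to the tenth; had nothing been added, 2.5 kcal/mol would lie between the two.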